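The job in `c1ccc([N-:6][N+:3]#[CH:5])cc1.N#CC[CH:4]=[CH2:9]>>N#CC[C@@H:4]1[N:6](c2ccccc2)[N:3]=[CH:5][CH2:9]1` is to make two new bonds, C5-C9 and N6-C4, and no bond has to be broken outright. C5 and C9 are the two carbons that join, and N6 and C4 are the nitrogen and the carbon that join. On the left, N6 carries the phenyl ring and a formal negative charge, the neighbouring N3 carries a formal positive charge, and N3 is tied to C5 by a triple bond, with one hydrogen on C5. The other molecule is a terminal alkene: C9 is the methylene end, and C4 carries the cyanomethyl group. C5-N3 is drawn triple on the left and double on the right, and C9-C4 is drawn double on the left and single on the right. Both formal charges are gone from the drawn product. Its ring holds five atoms: read round from N6 to N3, then C5, then C9, then C4, and back to N6. N3 ends up with a double bond to C5 and a single bond to N6. C9 ends up as the ring methylene between C5 and C4, and C5 keeps its one hydrogen. C4 now bears four different groups. The phenyl ring stays on N6 and the cyano group stays untouched.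

The step drawn here, read from left to right, is a 1,3-dipolar cycloaddition of a nitrile imine to an alkene.

Anyone planning this ring wants numbers for the climb and for the energy that comes back. Two conventions go with every number below. Unless something else is named, barriers are counted from the complex of the two partners and given in electronic energy, in the gas phase, at B3LYP-D3(BJ)/def2-SVP. The bond orders are of Wiberg's kind, in the IAO basis.

How far apart do C5 and C9 stand, and N6 and C4? The point at 2% of the stretch of the path in which the bonds change has an electronic energy at B3LYP-D3(BJ)/def2-SVP in the gas phase of 4.1 kcal/mol above the complex of the two partners, with 2.72 Å for C5-C9 (bond order 0.06), 2.70 Å for N6-C4 (0.05).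

Where does the transition state lie? The transition state comes at 29% of the stretch of the path in which the bonds change.

How high does the path stand there? The climb comes out as a barrier that comes to 8.0 kcal/mol in electronic energy above the complex of the two partners at B3LYP-D3(BJ)/def2-SVP in the gas phase. Beside it stands a barrier that comes to 10.3 kcal/mol in electronic energy above the complex of the two partners at ωB97M-V/def2-TZVP//B3LYP-D3(BJ)/def2-SVP in the gas phase.

Is that transition state early or late? Early or late is judged here by the bond orders: on average the two forming bonds have come 23% of their way at the transition state (early under 40%, late over 60%), which makes it early; the place on the way, in per cent of the stretch, is a second measure. The path runs in one stage.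

What do C5-C9 and N6-C4 look like further along? The point at 98% of the stretch of the path in which the bonds change has an electronic energy at B3LYP-D3(BJ)/def2-SVP in the gas phase of 41.1 kcal/mol below the complex of the two partners, with 1.52 Å for C5-C9 (bond order 0.99), 1.69 Å for N6-C4 (0.86). From the point at 98% of that stretch the energy has 16.3 kcal/mol yet to fall to the minimum at the product end of the path. The step comes with a reaction energy that comes to -57.4 kcal/mol in electronic energy between the minima at the two ends of the path at B3LYP-D3(BJ)/def2-SVP in the gas phase.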